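`F[C:8]F.COC(=O)[C:1](F)=[CH2:7]`

Let us start with what sits on the reacting atoms as they stand on the board. C1 carries a fluorine atom and the ester group, and it is doubly bonded to C7, a methylene end. C8, in the other molecule, carries two fluorine atoms and no further group. Here is the step as drawn: `F[C:8]F.COC(=O)[C:1](F)=[CH2:7]>>COC(=O)[C@:1]1(F)[C:8](F)(F)[CH2:7]1`.

The step drawn here, read from left to right, is an addition of a singlet carbene to an alkene (cyclopropanation).

Reading the two sides against each other, we see that C8-C7 and C8-C1 form in this step, and C7-C1 drops to a single bond. In the drawn product C8, C7 and C1 stand in a three-membered ring, with the fluorine atom and the ester group on C1 and the two fluorine atoms on C8.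

The saddle point and the minima on both sides are optimised at B3LYP-D3(BJ)/def2-SVP, and every other level we discuss is a single point on those geometries. What is open? If we keep these structures and change the level, how far does the barrier shift? How high is the barrier at each level, and what does the starting point of the count do to it? And what is the reaction energy at each level?

Energies are given in electronic energy at B3LYP-D3(BJ)/def2-SVP in the gas phase, unless something else is named, and a barrier is counted from the separated molecules.

We put the shifts on the board before the barriers, and we begin with the level that carries another basis set. Set against B3LYP-D3(BJ)/def2-SVP, B3LYP-D3(BJ)/6-31G(d)//B3LYP-D3(BJ)/def2-SVP moves the barrier, counted from the separated molecules, by 0.9 kcal/mol, which counts as about the same, both in electronic energy in the gas phase. Now we change functional and basis set together. Set against B3LYP-D3(BJ)/def2-SVP, ωB97X-D/def2-TZVP//B3LYP-D3(BJ)/def2-SVP raises the barrier, counted from the separated molecules, by 6.5 kcal/mol, both in electronic energy in the gas phase.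

With the shifts written down, we take the barriers in the same order of levels. The calculation arrives at a barrier in electronic energy above the separated molecules at B3LYP-D3(BJ)/6-31G(d)//B3LYP-D3(BJ)/def2-SVP in the gas phase that comes to 0.9 kcal/mol. A barrier can also be counted from the complex of the two partners, and for that count we write down a barrier in electronic energy above the complex of the two partners at B3LYP-D3(BJ)/6-31G(d)//B3LYP-D3(BJ)/def2-SVP in the gas phase that comes to 7.1 kcal/mol. Next in the order comes a barrier in electronic energy above the separated molecules at ωB97X-D/def2-TZVP//B3LYP-D3(BJ)/def2-SVP in the gas phase that comes to 8.3 kcal/mol. At the geometry's own level, the computed result is a barrier in electronic energy above the separated molecules at B3LYP-D3(BJ)/def2-SVP in the gas phase that comes to 1.8 kcal/mol. Beside it we place a barrier in electronic energy above the complex of the two partners at B3LYP-D3(BJ)/def2-SVP in the gas phase that comes to 7.5 kcal/mol. Counted from the complex of the two partners the barrier in electronic energy at B3LYP-D3(BJ)/def2-SVP in the gas phase is 5.7 kcal/mol higher than counted from the separated molecules. Keep basis-set superposition in mind: with a double-zeta basis, partners that sit close use each other's basis functions, so the complex and the saddle point both come out a few kcal/mol too low relative to the separated molecules.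

Now the two sides of the drawn step, the product against the starting molecules. In the same order of levels, we begin with a reaction energy in electronic energy between the separate, relaxed molecules of the two sides at B3LYP-D3(BJ)/6-31G(d)//B3LYP-D3(BJ)/def2-SVP in the gas phase that comes to -45.9 kcal/mol. Next comes a reaction energy in electronic energy between the separate, relaxed molecules of the two sides at ωB97X-D/def2-TZVP//B3LYP-D3(BJ)/def2-SVP in the gas phase that comes to -44.2 kcal/mol. At the geometry's own level we close with a reaction energy in electronic energy between the separate, relaxed molecules of the two sides at B3LYP-D3(BJ)/def2-SVP in the gas phase that comes to -48.2 kcal/mol.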